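`[O-:4][c:1]1nnc(/C=C/c2ccc(cc2)-n2ccnc2)c(c1)C.C(=C)[CH2:9][Br:6]`

The two bonds at stake are O4-C9 and C9-Br6, in `[O-:4][c:1]1nnc(/C=C/c2ccc(cc2)-n2ccnc2)c(c1)C.C(=C)[CH2:9][Br:6]>>[O:4]([c:1]1nnc(/C=C/c2ccc(cc2)-n2ccnc2)c(C)c1)[CH2:9]C=C.[Br-:6]`. O4-C9 forms and C9-Br6 breaks. O4 carries the negative charge of the substrate and is bonded to the ring carbon C1. C9 is the methylene carbon of the allyl bromide, bonded to Br6 and to the vinyl group. On the product side bromide stands as a separate ion. The step is a displacement of halide from an alkyl halide by an aryloxide.

How high is the saddle point between these two sides? And which number earns the name barrier, given that one saddle point can be quoted in several ways? Which kind of energy do we quote, and from which zero do we count?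

To put numbers on it, counting starts at the isolated molecules, in gas-phase electronic energy, save where noted. A neural network potential named OrbMol v2 provided both energies and geometries. For the saddle point the calculation yields a 2.2 kcal/mol barrier in electronic energy above the separate molecules. One starting conformer stands behind the barrier.

The next kind of energy a chemist reaches for is free energy, and it comes with a choice about soft vibrations. The treatment after Grimme places the entropy of each vibration between that of a harmonic oscillator and that of a free rotor, closer to the rotor the softer the vibration, and leaves zero-point energy and enthalpy harmonic. Treated that way, the same saddle point carries a 15.1 kcal/mol barrier in free energy (298 K and 1 atm, Grimme's treatment of low modes) above the separated molecules. The barrier from the separated molecules grows by 12.9 kcal/mol as free energy replaces electronic energy.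

Now the zero. From where is the barrier counted? Two partners can be counted as separate molecules, as above, or from the pair that they form, a minimum with an energy of its own. In electronic energy, that second zero gives a 14.5 kcal/mol barrier in electronic energy above the two partners' complex. The electronic barrier is 12.3 kcal/mol higher from the complex of the two partners than from the separated molecules. In free energy, the same zero gives a 15.0 kcal/mol barrier in free energy above the complex of the two partners. The potential approximates ωB97M-V with def2-TZVPD.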